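Start with what is on the page when you look at the substrate, `COC(=O)C[C@H:3](C(C)C)[C:2](=O)[CH:1]=[N+:6]=[N-:8]`. C1 carries one hydrogen and the diazo group, with N6 bonded to it, drawn with a positive charge, and N8 at the end, drawn with a negative charge. Next door, C2 is the ketone carbon. On the other side of that carbonyl sits C3, which bears a hydrogen, an isopropyl group and a methylene leading on to the methyl ester.

The step as drawn is `COC(=O)C[C@H:3](C(C)C)[C:2](=O)[CH:1]=[N+:6]=[N-:8]>>COC(=O)C[C@H:3](C(C)C)[CH:1]=[C:2]=O.[N:6]#[N:8]`. The step drawn here, read from left to right, is a Wolff rearrangement. Reading the two sides against each other, C3-C1 forms, C3-C2 breaks and C1-N6 breaks. So C3 with its three groups moves across from the carbonyl carbon to its neighbour, and the two nitrogens leave as a molecule of their own. C2-C1 rises to a double bond, N6-N8 rises to a triple bond, and the product ends in a ketene.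

The saddle point and the minima on both sides were optimised at B3LYP-D3(BJ)/def2-SVP, in the gas phase. The other levels here are single points on those geometries. How high is the climb to this saddle point at each level? And how far apart do those figures sit?

Unless something else is named, an energy here is an electronic energy at B3LYP-D3(BJ)/def2-SVP in the gas phase, and a barrier is counted from the reactant at its lowest located minimum. The geometry's own level puts the step at a barrier of 42.4 kcal/mol in electronic energy above the reactant at its lowest located minimum at B3LYP-D3(BJ)/def2-SVP in the gas phase. Changing the basis set, the same structures carry a barrier of 36.8 kcal/mol in electronic energy above the reactant at its lowest located minimum at B3LYP-D3(BJ)/def2-TZVP//B3LYP-D3(BJ)/def2-SVP in the gas phase. A second functional, on the original basis set, brings a barrier of 43.2 kcal/mol in electronic energy above the reactant at its lowest located minimum at ωB97X-D/def2-SVP//B3LYP-D3(BJ)/def2-SVP in the gas phase.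

Now the finished molecules on each side of the arrow. The diazo ketone going to ketene and nitrogen comes with a -20.3 kcal/mol reaction energy in electronic energy between the separate, relaxed molecules of the two sides at B3LYP-D3(BJ)/def2-SVP in the gas phase. With the basis set changed, the same conversion shows a -26.3 kcal/mol reaction energy in electronic energy between the separate, relaxed molecules of the two sides at B3LYP-D3(BJ)/def2-TZVP//B3LYP-D3(BJ)/def2-SVP in the gas phase. The second functional has a -22.8 kcal/mol reaction energy in electronic energy between the separate, relaxed molecules of the two sides at ωB97X-D/def2-SVP//B3LYP-D3(BJ)/def2-SVP in the gas phase.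

What separates each barrier from the one at the geometry's own level? For the basis set, in electronic energy in the gas phase, the change from B3LYP-D3(BJ)/def2-SVP to B3LYP-D3(BJ)/def2-TZVP//B3LYP-D3(BJ)/def2-SVP lowers the barrier, counted from the reactant at its lowest located minimum, by 5.5 kcal/mol. For the second functional, in electronic energy in the gas phase, the change from B3LYP-D3(BJ)/def2-SVP to ωB97X-D/def2-SVP//B3LYP-D3(BJ)/def2-SVP moves the barrier, counted from the reactant at its lowest located minimum, by 0.9 kcal/mol, which counts as about the same.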